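Start with the bonds that have to be made and broken in `COC(=O)C[C-:6]([N+:8]#[C:3]C)[C:2](C)=[O:1]>>COC(=O)C[c:6]1[n:8][c:3](C)[o:1][c:2]1C`. You can count them off the drawing: C3-O1 forms, and no bond breaks outright. Look at what else has to give way, though. C2-O1 drops to a single bond, C6-C2 rises to a double bond, and C3-N8 starts as a triple bond and ends up inside the ring. What do you get? You get `COC(=O)Cc1nc(C)oc1C`, a five-membered ring holding one oxygen and one nitrogen. The step drawn here, read from left to right, is a ring closure of a C-acyl nitrile ylide to an oxazole.

Two questions stand open. How high is the saddle point on the way to that ring? And what happens to that figure once you change what you count or how you compute it?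

Let us fix the terms. Energies are given in electronic energy at ωB97M-V/def2-TZVP//B3LYP-D3(BJ)/def2-SVP in the gas phase, unless something else is named, and a barrier is counted from the reactant at its lowest located minimum. On those terms, the ring closure has a barrier of 3.6 kcal/mol in electronic energy above the reactant at its lowest located minimum at ωB97M-V/def2-TZVP//B3LYP-D3(BJ)/def2-SVP in the gas phase.

That is the bare electronic energy. What happens once the molecule vibrates? With zero-point energy, you reach a barrier of 3.7 kcal/mol in electronic energy with zero-point energy above the reactant at its lowest located minimum at ωB97M-V/def2-TZVP//B3LYP-D3(BJ)/def2-SVP in the gas phase.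

Next comes enthalpy, and what is that, exactly? The enthalpy of activation is the difference in enthalpy between the saddle point and the reactant, with the vibrational and thermal terms included. Here the step shows a barrier of 3.2 kcal/mol in enthalpy above the reactant at its lowest located minimum at ωB97M-V/def2-TZVP//B3LYP-D3(BJ)/def2-SVP in the gas phase.

Now free energy. The harmonic treatment gives you a barrier of 4.7 kcal/mol in free energy (harmonic, 1 atm) above the reactant at its lowest located minimum at ωB97M-V/def2-TZVP//B3LYP-D3(BJ)/def2-SVP in the gas phase. Treat the low modes after Grimme and you find a barrier of 4.3 kcal/mol in free energy (low modes after Grimme, 1 atm) above the reactant at its lowest located minimum at ωB97M-V/def2-TZVP//B3LYP-D3(BJ)/def2-SVP in the gas phase.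

Does the standard state matter? Switch it and look again. The Grimme treatment now gives a barrier of 4.3 kcal/mol in free energy (low modes after Grimme, 1 M) above the reactant at its lowest located minimum at ωB97M-V/def2-TZVP//B3LYP-D3(BJ)/def2-SVP in the gas phase.

What about the method? Keep the geometries and change the level of theory alone. Across the levels, the barrier in electronic energy above the reactant at its lowest located minimum in the gas phase, always with the saddle point and the minima on both sides as optimised at B3LYP-D3(BJ)/def2-SVP, comes to 5.0 kcal/mol at B3LYP-D3(BJ)/def2-SVP, 4.5 kcal/mol at B3LYP-D3(BJ)/6-31G(d), 5.2 kcal/mol at M06-2X/6-311+G(d,p), 4.8 kcal/mol at PBE0-D3(BJ)/def2-TZVP and 3.6 kcal/mol at ωB97M-V/def2-TZVP.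

Last, the surroundings of the molecule. How far does a continuum model move the climb? Going from the gas phase to the SMD (solvation model based on density) continuum model of acetonitrile at B3LYP-D3(BJ)/def2-SVP, in electronic energy, moves the barrier, counted from the reactant at its lowest located minimum, by 0.2 kcal/mol, which counts as about the same, and going from the gas phase to the SMD (solvation model based on density) continuum model of toluene at B3LYP-D3(BJ)/def2-SVP, in electronic energy, moves the barrier, counted from the reactant at its lowest located minimum, by 0.5 kcal/mol, which counts as about the same.

Where does the step lead? The step shows a -43.2 kcal/mol reaction energy in electronic energy between the minima at the two ends of the path at B3LYP-D3(BJ)/def2-SVP in the gas phase. The step also shows a -51.2 kcal/mol reaction energy in electronic energy between the minima at the two ends of the path at ωB97M-V/def2-TZVP//B3LYP-D3(BJ)/def2-SVP in the gas phase.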